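I read the drawn groups first. In `[CH:1]#[N+:6][NH-:5]` C1 carries one hydrogen and N5 carries one hydrogen, and nothing else sits on either end. In `COC(OC)/[CH:7]=[CH:4]/C` C7 carries the acetal carbon with its two methoxy groups, and C4 carries a methyl group. Put together, the change is `[CH:1]#[N+:6][NH-:5].COC(OC)/[CH:7]=[CH:4]/C>>COC(OC)[C@@H:7]1[CH:1]=[N:6][NH:5][C@H:4]1C`.

As drawn, from left to right, this step is a 1,3-dipolar cycloaddition of a nitrile imine to an alkene.

C1-C7 forms and N5-C4 forms. C7-C4 drops to a single bond, and C1-N6 drops from a triple to a double bond. The product is a ring of five atoms, with a hydrogen still on N5.

Now, how hard is this step? The forecaster thought this dipole small, linear and highly reactive. It reasoned that neither alkene substituent would activate the double bond much. The forecaster expected the barrier to stand slightly above that of the bare alkene. The forecaster reasoned that two strong sigma bonds and a ring would replace a high-energy dipole and a pi bond. The step should lie strongly downhill.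

I fix my convention before I commit to a number. What follows is electronic energy at ωB97M-V/def2-TZVP on geometries from B3LYP-D3(BJ)/def2-SVP in the gas phase, with each barrier counted from the separated molecules, wherever nothing else is named. The calculation gives a 6.6 kcal/mol barrier in electronic energy above the separated molecules at ωB97M-V/def2-TZVP//B3LYP-D3(BJ)/def2-SVP in the gas phase. The blind forecast of 12.0 kcal/mol for the barrier in electronic energy above the separated molecules at ωB97M-V/def2-TZVP//B3LYP-D3(BJ)/def2-SVP in the gas phase came out 5.4 kcal/mol too high.

That count starts from molecules far apart. I move the zero to the complex the two molecules form. From there I get a 12.8 kcal/mol barrier in electronic energy above the complex of the two partners at ωB97M-V/def2-TZVP//B3LYP-D3(BJ)/def2-SVP in the gas phase.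

Next I want the gap between the two zeros. Counted from the complex of the two partners the barrier in electronic energy at B3LYP-D3(BJ)/def2-SVP in the gas phase is 9.1 kcal/mol higher than counted from the separated molecules. One caution: in a basis of this size each partner borrows the other's basis functions once the two are close, which lowers the complex and the transition state by a few kcal/mol against the separated molecules (basis-set superposition).

Now I keep the geometries and change the method. With the saddle point and the minima on both sides kept as optimised at B3LYP-D3(BJ)/def2-SVP, the barrier in electronic energy above the separated molecules in the gas phase comes to 2.8 kcal/mol at B3LYP-D3(BJ)/def2-SVP, 5.9 kcal/mol at B3LYP-D3(BJ)/def2-TZVP, 2.4 kcal/mol at PBE0-D3(BJ)/def2-SVP and 6.6 kcal/mol at ωB97M-V/def2-TZVP. I take the changes one at a time. Going from B3LYP-D3(BJ)/def2-SVP to B3LYP-D3(BJ)/def2-TZVP//B3LYP-D3(BJ)/def2-SVP, in electronic energy in the gas phase, raises the barrier, counted from the separated molecules, by 3.1 kcal/mol. And going from B3LYP-D3(BJ)/def2-SVP to PBE0-D3(BJ)/def2-SVP//B3LYP-D3(BJ)/def2-SVP, in electronic energy in the gas phase, moves the barrier, counted from the separated molecules, by 0.4 kcal/mol: the two values count as about the same.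

Last I surround the molecules with a continuum. I start with one solvent and its two models. At B3LYP-D3(BJ)/def2-SVP, in electronic energy, a conductor-like polarizable continuum model of acetonitrile in place of the gas phase raises the barrier, counted from the separated molecules, by 3.3 kcal/mol, and at B3LYP-D3(BJ)/def2-SVP, in electronic energy, the SMD (solvation model based on density) continuum model of acetonitrile in place of the gas phase raises the barrier, counted from the separated molecules, by 2.5 kcal/mol. Then I try the second solvent. At B3LYP-D3(BJ)/def2-SVP, in electronic energy, a conductor-like polarizable continuum model of toluene in place of the gas phase raises the barrier, counted from the separated molecules, by 1.8 kcal/mol, and at B3LYP-D3(BJ)/def2-SVP, in electronic energy, the SMD (solvation model based on density) continuum model of toluene in place of the gas phase raises the barrier, counted from the separated molecules, by 1.1 kcal/mol.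

Where does the step lead? The path ends with a -64.2 kcal/mol reaction energy in electronic energy between the minima at the two ends of the path at ωB97M-V/def2-TZVP//B3LYP-D3(BJ)/def2-SVP in the gas phase. The geometry's method gives a -56.7 kcal/mol reaction energy in electronic energy between the minima at the two ends of the path at B3LYP-D3(BJ)/def2-SVP in the gas phase. The two sides apart show a -70.4 kcal/mol reaction energy in electronic energy between the separate, relaxed molecules of the two sides at ωB97M-V/def2-TZVP//B3LYP-D3(BJ)/def2-SVP in the gas phase. The blind forecast of -54.0 kcal/mol for the reaction energy in electronic energy between the separate, relaxed molecules of the two sides at ωB97M-V/def2-TZVP//B3LYP-D3(BJ)/def2-SVP in the gas phase came out 16.4 kcal/mol too high.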